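In `C[C:3](=[CH2:7])[CH2:6][O:1][S@@:9](=O)c1ccc(Br)cc1>>C[C:3]([CH2:7][S:9](=O)(c1ccc(Br)cc1)=[O:1])=[CH2:6]` the bonds to make and break are C7-S9, which forms, and C6-O1, which breaks.

As drawn, from left to right, this step is a [2,3] rearrangement of an allyl sulfinate to an allyl sulfone.

Start on the left. The allyl unit runs C6, C3, C7. C6 is a methylene carbon carrying O1. C3 carries a methyl group and is double-bonded to C7, the terminal methylene. O1 links C6 to S9. S9 is drawn as a stereocentre and also bears a doubly bound oxygen and a phenyl ring with bromine para to the sulfur. Watch the drawn bond orders too: C7-C3 drops to a single bond, C3-C6 rises to a double bond, and O1-S9 rises to a double bond. At the saddle point the reacting atoms O1, S9, C7, C3 and C6 form a ring of five atoms. In the product S9 bears C7, the aryl ring and two doubly bound oxygens, and is drawn with no stereocentre; C6 is the terminal methylene, and C7 is a methylene between C3 and S9.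

In this class one molecule passes through the saddle point; level, geometries and harmonic frequencies: B3LYP-D3(BJ)/def2-SVP, gas phase; both barriers count from the reactant at its lowest located minimum. Zero-point energy is what a molecule's vibrations keep at absolute zero; a barrier takes in its change from starting point to saddle point. For this step the calculation gives 36.5 kcal/mol in electronic energy and 35.2 kcal/mol with zero-point energy: its correction is -1.3 kcal/mol. 98 of this class's steps give a median correction of -1.2 kcal/mol; their middle four fifths span -1.5 kcal/mol to -0.9 kcal/mol; the step told here lies inside that range. With only the electronic barrier of a further step in hand: take off 1.2 kcal/mol, keep 0.3 kcal/mol as margin; at least four of five counted steps lay inside. The rule's answer for this step is 35.3 kcal/mol, the calculated barrier 35.2 kcal/mol; they part by 0.1 kcal/mol: inside the margin.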